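I read the drawing and nothing else for now. Here is the step: `[CH:2]#[N+:8][S-:9].CC(C)[C:7]1=[CH:3]CCC1>>CC(C)[C@@:7]12CCC[C@@H:3]1[CH:2]=[N:8][S:9]2`.

I take the first molecule atom by atom. C2 carries one hydrogen and is drawn with a triple bond to N8. N8 has a positive formal charge. S9 sits on N8 and has a negative formal charge. That makes a chain of three heavy atoms, with carbon at one end and sulfur at the other. Settled.

Now the second molecule. It is a five-membered ring with one double bond, drawn between C3 and C7. C7 carries the isopropyl group and has no hydrogen. C3 carries one hydrogen. The ring has three methylene groups, and each of C3 and C7 has one of them as a neighbour.

As drawn, from left to right, this step is a 1,3-dipolar cycloaddition of a nitrile sulfide to an alkene.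

I write down what the drawing demands. Two bonds form: C2-C3 and S9-C7. C2-N8 is drawn triple on the left and double on the right. C3-C7 is drawn double on the left and single on the right. C7 ends up with four neighbours that are not hydrogen: the isopropyl group, S9, C3 and a methylene group. I count the rings on the right of the arrow: two five-membered rings share one bond.

That is all the drawing tells me. I need two conventions for the rest. Unless something else is named, an energy here is an electronic energy at B3LYP-D3(BJ)/def2-SVP in the gas phase, and a barrier is counted from the complex of the two partners. The bond orders are of Wiberg's kind, in the IAO basis and the charges are IAO charges.

What are the lengths of C2-C3 and S9-C7 at a point near the start of the stretch? At 2% of the stretch of the path in which the bonds change the electronic energy at B3LYP-D3(BJ)/def2-SVP in the gas phase is 6.8 kcal/mol above the complex of the two partners, with C2-C3 at 2.58 Å (bond order 0.07), S9-C7 at 3.22 Å (0.05).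

Where does the transition state lie? The transition state lies at 22% of the stretch of the path in which the bonds change. Judged by how far the bond changes have come, the transition state is early. Along the path the bonds change in one stage.

How high is it? The step has a barrier in electronic energy above the complex of the two partners at B3LYP-D3(BJ)/def2-SVP in the gas phase that comes to 10.2 kcal/mol. Next to it stands a barrier in electronic energy above the complex of the two partners at ωB97M-V/def2-TZVP//B3LYP-D3(BJ)/def2-SVP in the gas phase that comes to 14.3 kcal/mol.

I return to C2-C3 and S9-C7 for one more look. What do the two bonds show at a point on the far side of the transition state? At 76% of the stretch of the path in which the bonds change the electronic energy at B3LYP-D3(BJ)/def2-SVP in the gas phase is 19.6 kcal/mol below the complex of the two partners, with C2-C3 at 1.54 Å (bond order 0.95), S9-C7 at 2.47 Å (0.70). The point at 76% of that stretch is not the path's end: its energy stands 21.5 kcal/mol above the minimum at the product end of the path. The calculation gives a -41.1 kcal/mol reaction energy in electronic energy between the minima at the two ends of the path at B3LYP-D3(BJ)/def2-SVP in the gas phase. On the same geometries the more reliable ωB97M-V/def2-TZVP gives this step a reaction energy of -49.0 kcal/mol.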